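`C[CH:6]1[C:4](=O)[C:9]1(C)N`

Let us put the opening step on the board and take its bonds one by one. In step 1 C4-H6 forms and C6-H6 and C9-C4 break. What does that leave behind? We draw the starting molecule, `CC1C(=O)C1(C)N`, and write it once with labels, `C[CH:6]1[C:4](=O)[C:9]1(C)[NH2:2]`. It is a three-membered ring made of carbon alone. The ring atoms are C6, C4 and C9. C6 carries a methyl group and H6. C4 is the carbonyl carbon, with its oxygen outside the ring. C9 carries a methyl group and the amino group, whose nitrogen is N2. Of the three ring bonds, C9-C4 breaks, and with that the ring is open. The bond between C6 and C4 is drawn on both sides of this step. H6 sits on C6 in the reactant and on C4 in the product: C6-H6 breaks, C4-H6 forms. A carbonyl carbon with a hydrogen on it is an aldehyde carbon, and that is what we read in the product, `C/C(N)=C(\C)C=O`, with labels `C/[C:6]([CH:4]=O)=[C:9](\C)[NH2:2]`. In the drawings C9-C6 rises to a double bond. What we have now is an open chain: an alkene whose C6 bears a methyl group and the formyl group, and whose C9 bears a methyl group and the amino group. Nothing has been split off: reactant and product of this step are isomers. At the saddle point the reacting atoms form a ring of four atoms: H6, C6, C9 and C4.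

How high does that ring of four sit?

All energies here are electronic energies, without zero-point or thermal corrections, at B3LYP-D3/TZVP in the gas phase; a barrier counts from the side before its step, each molecule optimised on its own. A trained classifier tied each saddle point to its reaction in the RGD1 data set, which reports no path followed from any of them at a DFT level; the energies, at B3LYP-D3/TZVP, are the set's own; bond orders and charges are ours, at B3LYP-D3(BJ)/def2-SVP on its geometries. The data set lists step 1 in the opposite direction: there the side told here as the reactant is listed as the product, and the barrier told here is counted from the data set's own energies of the saddle point and of that side.

For the opening of the three-membered ring the calculation gives a barrier of 68.5 kcal/mol for step 1. On the product side we find a reaction energy of -39.6 kcal/mol for step 1. The way back carries a reverse barrier of 108.1 kcal/mol for step 1.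

How far has each bond come in that one picture at the saddle point? A word on terms: by bond order is meant the Wiberg bond order in the IAO basis, by charge the IAO charge, at B3LYP-D3(BJ)/def2-SVP on the data set's geometries. The saddle point shows a C6-H6 bond order of 0.25 at the saddle point of step 1, a C4-H6 bond order of 0.56 and a C9-C4 bond order of 0.66. For the bond between the two methyl-bearing carbons we read a C9-C6 bond order of 1.08. The lengths in this picture are 1.66 Å for C6-H6 and 1.68 Å for C9-C4 and 1.22 Å for C4-H6.

Now a word on bookkeeping, since we want to carry our labels into the next drawing.

One atom, one label, from the first structure to the last: that is our bookkeeping. Among like atoms of a molecule the calculations do not say which one carries a label on.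

In step 2 N2-C4 forms and C6-C4 and C9-N2 break. We read that off the open-chain molecule on the board. In the reactant of this step C4 is the formyl carbon on C6, and N2 is the amino nitrogen on C9, so the two groups stand on neighbouring alkene carbons. C6-C4 breaks, and the formyl group is off the alkene. C9-N2 breaks, and the amino group is off as well. N2-C4 forms and joins these two groups to each other. One molecule stands on the reactant side, two on the product side: `CC#CC` and `NC=O`, with labels `C[C:6]#[C:9]C` and `O=[CH:4][NH2:2]`. In the alkyne C6 and C9 each bear a methyl group and are drawn with a triple bond between them. In the other product N2 sits on the carbonyl carbon C4, which also bears the former H6: this is formamide. At the saddle point the reacting atoms form a ring of four atoms here too: N2, C4, C6 and C9.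

How high is this one? For the second step the optimised structures give a barrier of 82.9 kcal/mol for step 2. The two products come with a reaction energy of 30.8 kcal/mol for step 2. The back reaction, alkyne plus formamide, has a reverse barrier of 52.1 kcal/mol for step 2.

Which of the three changing bonds has come how far at this saddle point? We find an N2-C4 bond order of 0.84 at the saddle point of step 2, a C6-C4 bond order of 0.59 and a C9-N2 bond order of 0.34. Between the two methyl-bearing carbons stands a C9-C6 bond order of 2.12. The lengths are 1.54 Å for N2-C4 and 1.75 Å for C6-C4 and 2.07 Å for C9-N2.

From the first structure to the last, by the labels: C4-H6 and N2-C4 are there at the end and were not at the start; C6-H6, C9-C4, C6-C4 and C9-N2 were there at the start and are not at the end.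

With every side on the board, what does the energy profile of this road look like as a whole?

Each step is an entry of its own in the data set; we have joined them: one entry's product is the next entry's reactant, and its energies in the two entries agree within 0.05 kcal/mol. Whether a molecule would take this road, the numbers do not say.

Placed on one scale, we have the product of step 1 lying 39.6 kcal/mol below the starting molecule. On the steps themselves: step 2 has the largest barrier, 82.9 kcal/mol, which is also the largest rise to any later saddle point: judged by electronic energy, it is the slowest step of this chain. Right beside that: the highest point of this chain, the saddle point of step 1, does not belong to its slowest step: the largest barrier is step 2's. On the top of this road: no point of this chain lies higher than the saddle point of step 1, 68.5 kcal/mol above the starting molecule. The second saddle point is placed by plain bookkeeping: the saddle point of step 2 lies 43.3 kcal/mol above the starting molecule: the product of step 1 lies 39.6 kcal/mol below the starting molecule, and step 2's barrier of 82.9 kcal/mol comes on top of that. On the rise: the largest rise of this chain, 82.9 kcal/mol, runs from the product of step 1 to the saddle point of step 2. As for the two products: this chain ends 8.8 kcal/mol below the starting molecule.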